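What does a forecaster see first in `C[C:9]1=[C:6](c2ccc([N+](=O)[O-])cc2)[CH2:4]O[CH2:1]1>>C[c:9]1[c:6](-c2ccc([N+](=O)[O-])cc2)[cH:4]o[cH:1]1.[H][H]`? The forecaster thought of two hydrogens leaving the two saturated carbons of the ring at once. As drawn, from left to right, this step is a loss of dihydrogen from a five-membered ring (a 1,4-elimination across the ring).

What can be read off the drawing before anything is computed? The ring holds one oxygen and four carbons. C1 and C4 flank the oxygen, with H1 on C1 and H4 on C4. C6 bears the nitrophenyl group, C9 bears the methyl group, and these two carbons share the drawn double bond. H4-H1 forms, while H4-C4 and C1-H1 break.

The forecaster reasoned that the two carbon-hydrogen bonds would have to loosen substantially before the new bond paid anything back. The forecaster judged that the nitrophenyl group would lower the cost slightly and that the methyl group would do little. The forecaster concluded with a figure for the barrier. The forecaster pictured the two carbon-hydrogen bonds stretched but unsevered at the saddle point, with the hydrogen-hydrogen distance already close to a genuine bond. The forecaster reasoned that the ring would still have to relax at that point, and it concluded that the transition state would be central.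

What has to be known about the geometry? Take C1-H1. The optimised structures carry C1-H1 at 1.11 Å at the reactant end of the path and C1-H1 at 1.52 Å at the transition state. The forecast of 1.45 Å for C1-H1 was 0.07 Å too short, which counts as a hit.

What of H4-C4, on the other side of the oxygen? The calculation has H4-C4 at 1.11 Å at the reactant end of the path and H4-C4 at 1.50 Å at the transition state. H4-C4 at the transition state, 1.50 Å, and C1-H1, 1.52 Å, are about the same.

And how long is the link between the two hydrogens at the saddle point? The computed structure has H4-H1 at 1.05 Å at the transition state. The forecast of 1.00 Å for H4-H1 was 0.05 Å too short, which counts as a hit. The path ends with H4-H1 at 0.76 Å at the product end of the path.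

Lengths are one measure. How far has each bond come on a measure of bonding itself? The bond orders are of Wiberg's kind, in the IAO basis and the charges are IAO charges, at B3LYP-D3(BJ)/def2-SVP. The saddle structure shows an H4-H1 bond order of 0.43 at the transition state, an H4-C4 bond order of 0.46 and a C1-H1 bond order of 0.45. The bond order of H4-C4 at the transition state, 0.46, and that of C1-H1, 0.45, are about the same.

What of the ring? It carries a C4-C6 bond order of 1.20 at the transition state, a C9-C1 bond order of 1.23 and a C6-C9 bond order of 1.50.

Where, then, does the saddle point stand between the two ends? H4-H1 has made 43% of its change in bond order; H4-C4 has made 50% of its change in bond order; C1-H1 has made 52% of its change in bond order. On average the three forming and breaking bonds stand at 48% of their change in bond order. The blind forecast that the transition state would be central holds: the transition state is central.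

Do the two carbon-hydrogen bonds part in one rhythm? Along the path C1-H1 and H4-C4 change together, and at the transition state, C1-H1 and H4-C4 are about equally far along. The path has a single stage.

What motion carries the system across the saddle point? The calculation finds a single imaginary frequency of 1574i cm-1. H4-H1 makes up 52% of the stretching of the three forming and breaking bonds in the imaginary mode. H4-C4 makes up 24% of the stretching of the three forming and breaking bonds in the imaginary mode, and C1-H1 makes up 24% of the stretching of the three forming and breaking bonds in the imaginary mode.

What happens to the charge on the two hydrogens? H4 goes from 0.11 e on H4 at the reactant end of the path to 0.00 e on H4 at the transition state. H1 goes from 0.12 e on H1 at the reactant end of the path to 0.00 e on H1 at the transition state.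

That leaves the energy, and a sceptic wants its terms fixed before any figure. Energies are given in electronic energy at ωB97M-V/def2-TZVP//B3LYP-D3(BJ)/def2-SVP in the gas phase, unless something else is named, and a barrier is counted from the minimum at the reactant end of the path. Between the two ends of the path lies a reaction energy of 14.4 kcal/mol in electronic energy between the minima at the two ends of the path at ωB97M-V/def2-TZVP//B3LYP-D3(BJ)/def2-SVP in the gas phase.

Does a surrounding medium move the barrier? Going from the gas phase to the SMD (solvation model based on density) continuum model of acetonitrile at B3LYP-D3(BJ)/def2-SVP, in electronic energy, moves the barrier, counted from the reactant at its lowest located minimum, by 0.4 kcal/mol, which counts as about the same. Going from the gas phase to the SMD (solvation model based on density) continuum model of toluene at B3LYP-D3(BJ)/def2-SVP, in electronic energy, moves the barrier, counted from the reactant at its lowest located minimum, by 0.4 kcal/mol, which counts as about the same.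

How high is the climb itself, and how much does the answer depend on the method? With the saddle point and the minima on both sides kept as optimised at B3LYP-D3(BJ)/def2-SVP, the barrier in electronic energy above the minimum at the reactant end of the path in the gas phase comes to 51.0 kcal/mol at B3LYP-D3(BJ)/def2-SVP, 55.6 kcal/mol at M06-2X/6-311+G(d,p), 55.6 kcal/mol at ωB97X-D/6-311+G(d,p), 54.2 kcal/mol at ωB97X-D/def2-SVP and 53.9 kcal/mol at ωB97M-V/def2-TZVP. The blind forecast of 52.0 kcal/mol for the barrier in electronic energy above the minimum at the reactant end of the path at ωB97M-V/def2-TZVP//B3LYP-D3(BJ)/def2-SVP in the gas phase was 1.9 kcal/mol too low, which counts as a hit.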